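What can be read off the drawing of the reactant `C[N:6](N)[CH2:3][NH:8][OH:7]`? N6 carries a methyl group, an amino group and the methylene carbon C3. C3 is bonded on its other side to N8, which bears one hydrogen and the hydroxyl oxygen O7. The reacting chain therefore reads N6, C3, N8, O7, with three heteroatoms bearing lone pairs around one saturated carbon.

What has to change to reach the product `C[N:6](N)[NH:8][CH2:3][OH:7]`? There the middle two atoms of the chain have swapped places. C3-N6 breaks and N8-O7 breaks. C3-O7 forms and N6-N8 forms. The methyl and amino groups remain on N6, the hydrogen remains on N8, and O7 keeps its hydrogen. The four reacting atoms make a ring of four atoms at the saddle point.

What would one expect of that ring from the structures alone? The forecaster reasoned that the lone pair on N6 should be a good nucleophile toward N8, helped by the amino group next to it. It reasoned that N8 would be electrophilic because its oxygen is leaving. The forecaster judged the hydroxyl oxygen a weaker nucleophile toward a saturated carbon, and it thought that the bond from C3 to N6 would not be especially weak. The forecaster concluded that the new nitrogen-nitrogen contact would be further along than the new carbon-oxygen contact at the saddle point, so the first distance should be the closer of the two.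

What did the forecaster expect for the height of the barrier? The forecaster argued that a four-centre shift of a saturated carbon should be costly, since the carbon would have to take on a nearly pentacoordinate arrangement within tight ring angles. It thought that the weakness of the nitrogen-oxygen bond would ease the demand. It also thought that trading that bond and a carbon-nitrogen bond for a nitrogen-nitrogen and a carbon-oxygen bond would give a driving force.

How long are the four bonds at the saddle point? The optimised geometry has C3-N6 at 1.65 Å and N8-O7 at 2.22 Å and C3-O7 at 2.13 Å and N6-N8 at 1.74 Å at the transition state. On the new carbon-oxygen contact: the forecast of 2.05 Å for C3-O7 came out 0.08 Å too short, which counts as a hit. On the new nitrogen-nitrogen contact: the forecast of 1.85 Å for N6-N8 came out 0.11 Å too long, which counts as a hit.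

How far has each bond changed there? A word on the measure is needed: bond orders are Wiberg bond orders in the IAO basis and charges are IAO charges, at B3LYP-D3(BJ)/def2-SVP on the data set's geometries. For the two breaking bonds the calculation gives that C3-N6 has made 36% of its change in bond order at the transition state, and that N8-O7 has made 78% of its change in bond order. For the two forming bonds it gives that C3-O7 has made 22% of its change in bond order, and that N6-N8 has made 62% of its change in bond order. On the two forming bonds: the blind forecast that N6-N8 would be further along than C3-O7 at the transition state holds: at the transition state, N6-N8 is further along than C3-O7. Among the other pairs, at the transition state, N8-O7 is further along than N6-N8, and at the transition state, N8-O7 is further along than C3-N6.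

Where does the oxygen stand when its old bond and its new one both have such bond orders? The calculation gives a charge of -0.83 e on O7 at the transition state, next to a charge of 0.04 e on C3.

Which side does the saddle point look like? The calculation gives that on average the four forming and breaking bonds stand at 50% of their change in bond order, and the transition state is central.

How high is the barrier? The convention comes ahead of the energies: the level is B3LYP-D3/TZVP in the gas phase and the energies are given in electronic energy, unless something else is named; a barrier is counted from the reactant as the data set optimised it on its own. The energies are the RGD1 data set's own, at B3LYP-D3/TZVP; the set assigned the saddle point to this reaction with a trained classifier and reports no path followed from it at a DFT level; bond orders and charges are ours, at B3LYP-D3(BJ)/def2-SVP on the data set's geometries. The data set lists this step in the opposite direction: the side told here as the reactant is the one that it lists as the product, and the barrier told here is counted from the data set's own energies of the saddle point and of that side. The calculation gives a barrier of 70.1 kcal/mol in electronic energy at B3LYP-D3/TZVP in the gas phase (above the reactant as the data set optimised it on its own). On the height: the blind forecast of 42.0 kcal/mol for the barrier in electronic energy at B3LYP-D3/TZVP in the gas phase (above the reactant as the data set optimised it on its own) came out 28.1 kcal/mol too low.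

How do the two sides compare? The calculation gives a reaction energy of -14.3 kcal/mol in electronic energy at B3LYP-D3/TZVP in the gas phase (between the molecules of the two sides, each as the data set optimised it on its own). For the way back it gives an 84.4 kcal/mol reverse barrier in electronic energy at B3LYP-D3/TZVP in the gas phase (above the product as the data set optimised it on its own).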